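What happens to the bonds in this step: `CC(=O)c1ccc([N:4]2[CH2:5][C:7]2(C#N)C#N)cc1>>CC(=O)c1ccc([N+:4](=[CH2:5])[C-:7](C#N)C#N)cc1`?

Begin with the reactant, `CC(=O)c1ccc([N:4]2[CH2:5][C:7]2(C#N)C#N)cc1`, and read its groups. It holds a three-membered ring of one nitrogen and two carbons. The nitrogen, N4, carries a benzene ring, and that benzene ring bears an acetyl group at the position opposite N4. C5 is a methylene carbon with two hydrogens, and C7 holds two cyano groups. Now compare the product, `[CH2:5]=[N+:4](c1ccc(C(C)=O)cc1)[C-:7](C#N)C#N`. C7-C5 breaks, N4-C5 rises to a double bond, and the drawing puts a positive charge on N4 and a negative charge on C7.

The step drawn here, read from left to right, is a ring opening of an aziridine to an azomethine ylide.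

That leaves several questions open. How long is C7-C5 at the saddle point? How far have the two ring bonds changed there, and do they change in one go? Does charge collect on C7? How high is the climb, and where does the step end?

The bond orders are of Wiberg's kind, in the IAO basis and the charges are IAO charges, at B3LYP-D3(BJ)/def2-SVP. Along the path, the breaking bond runs from a C7-C5 distance of 1.52 Å at the reactant end of the path to a C7-C5 distance of 2.02 Å at the transition state. At that point the two ring bonds show a bond order of 0.51 for C7-C5 and a bond order of 1.23 for N4-C5. C7-C5 has made 58% of its change in bond order, and the transition state is central. Along the path the bonds change in one stage. As for the carbon with the cyano groups, the path takes it from a charge of 0.05 e on C7 at the reactant end of the path to a charge of -0.04 e on C7 at the transition state.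

Now for the climb: barriers are counted from the reactant at its lowest located minimum; unless something else is named they are given in electronic energy, in the gas phase, at ωB97M-V/def2-TZVP//B3LYP-D3(BJ)/def2-SVP. The calculation gives a 32.9 kcal/mol barrier in electronic energy above the reactant at its lowest located minimum at ωB97M-V/def2-TZVP//B3LYP-D3(BJ)/def2-SVP in the gas phase. Next comes the medium. Going from the gas phase to a conductor-like polarizable continuum model of acetonitrile at B3LYP-D3(BJ)/def2-SVP, in electronic energy, lowers the barrier, counted from the reactant at its lowest located minimum, by 2.0 kcal/mol. The step closes with a 7.8 kcal/mol reaction energy in electronic energy between the separate, relaxed molecules of the two sides at ωB97M-V/def2-TZVP//B3LYP-D3(BJ)/def2-SVP in the gas phase.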